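In the step `C([C@]1(C)OC2[C@@H](CCC(C=2C[C@@H]1[OH:9])=O)O)C/C=C(/CC/C=C(\C)C(O)=O)C.O=[C:3](C)[n+:4]1ccc(cc1)N(C)C.C(=O)([O-:7])C>>O[C@H]1C2O[C@](CC/C=C(/CC/C=C(\C)C(=O)O)C)(C)[C@@H]([O:9][C:3](C)=O)CC=2C(CC1)=O.O=C([OH:7])C.CN(c1cc[n:4]cc1)C`, what does the saddle point look like, and how high does it lie? As drawn, the step is an acyl transfer from an acyl pyridinium ion to an alcohol, with a carboxylate taking the proton.

In the substrate, O9 is the oxygen of a secondary hydroxyl group on a six-membered ring that also holds a ring oxygen. The ring carbon next to the one bearing O9 carries a methyl group and the unsaturated chain. A second hydroxyl group, a ketone and a carboxylic acid group appear unchanged in the product. In the acetyl dimethylaminopyridinium, C3 is the carbonyl carbon of the acetyl group and is bonded to N4, the ring nitrogen with the formal positive charge. The dimethylamino group stands opposite N4 on the ring. In the acetate, O7 bears the formal negative charge.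

O9-C3 forms and C3-N4 breaks. O9-H9 breaks and H9-O7 forms. How close has O9 come to C3 at the saddle point, and how much of C3-N4 remains? Where does H9 stand between O9 and O7?

The optimised structure shows lengths of 2.05 Å for O9-C3 and 1.15 Å for H9-O7 and 1.53 Å for C3-N4 and 1.27 Å for O9-H9 at the saddle point. For the bonds that break, the yardstick is a C3-N4 distance of 1.47 Å at the reactant end of the path and an O9-H9 distance of 1.00 Å at the start of the path. For the bonds that form, it is an O9-C3 distance of 1.37 Å at the end of the path and an H9-O7 distance of 0.98 Å at the product end of the path.

What do these distances mean for the bonding itself? The bond orders are Wiberg values, by GFN2-xTB. Around C3 the calculation yields O9-C3 with a bond order of 0.28 in the transition structure and C3-N4 with a bond order of 0.83. Around H9 it shows O9-H9 with a bond order of 0.33 and H9-O7 with a bond order of 0.50.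

How high does this structure lie, and where does the step end? Energies are gas-phase electronic energy, counted from the path's first minimum; at the start of the path the molecules form a single complex. The neural network potential OrbMol v2 provided the geometries and energies. The potential imitates ωB97M-V/def2-TZVPD. A small network taught on related steps at the potential's target DFT level corrected each electronic energy. For the saddle point, the calculation yields an activation barrier of 11.2 kcal/mol. On the product side stands an energy of reaction of -15.3 kcal/mol between the path's two minima, with the products still together as one complex. The barrier is counted from a single conformer and arrangement of the partners, and a lower one may exist. Zero-point energy is left out of the electronic energies, while a hydrogen moves in this step. At the end of this path the pyridine has left the carbon; a shallow tetrahedral adduct on the way is not ruled out at the reference level.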